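Given `C=[C-:6][N@+:9](C)(NC)[C:1](=C)C>>C=[C:6]([C:1](=C)C)[N:9](C)NC`, what does the barrier of this step come to in two kinds of calculation, and what is to be allowed for on a next step of its class?

A carbon-carbon bond forms and a carbon-nitrogen bond breaks: this step and the other members of its class, steps that start from one molecule, taken from a public data set and computed anew, share this pattern of bonds. For the class it counts which bonds change and which of them share an atom, nothing else in the molecule; no member has more than 10 non-hydrogen atoms.

The bond to be made is C6-C1 and the bond to be broken is N9-C1, and C1 is the atom they share. The reactant is a neutral molecule with formal charges on two neighbouring atoms. C6 bears the formal negative charge and has only two neighbours: a methylene end, joined by a double bond, and N9. N9 bears the formal positive charge and is a drawn stereocentre with four substituents: C6, C1, a methyl group and a methylamino group, whose nitrogen is bonded directly to N9. C1 is an alkene carbon with a double bond to another methylene end, a methyl group, and N9 as its third neighbour. In the product, the new C6-C1 bond links the two alkene carbons into a diene. C6 now bears C1 and N9 beside its methylene end, and C1 bears C6 in place of N9. Both formal charges are gone: N9 is a neutral nitrogen with three bonds, to C6, the methyl group and the methylamino nitrogen, and the product is a hydrazine.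

Geometries from B3LYP-D3(BJ)/def2-SVP; on them electronic energies in the gas phase, barriers from the minimum at the reactant end of the path. This step's barrier is 25.6 kcal/mol at M06-2X/def2-TZVP and 27.1 kcal/mol at ωB97M-V/def2-TZVP: it moves by +1.5 kcal/mol. For that change the class's median is -0.4 kcal/mol over 155 steps computed alike; eight of ten lie between -1.3 kcal/mol and +1.2 kcal/mol; this step lies over the upper end of that span. A small median move, -0.4 kcal/mol: the allowance is what to mind; for a next step computed alike expect the barrier at ωB97M-V/def2-TZVP within 1.6 kcal/mol of its barrier at M06-2X/def2-TZVP plus the class's median: of the steps counted, eight of ten or more bear that out. Taken as it is, this step's barrier at M06-2X/def2-TZVP misses the one at ωB97M-V/def2-TZVP by 1.5 kcal/mol; with the median added it reads 25.2 kcal/mol and misses by 1.9 kcal/mol: outside the allowance; on this step the median added makes the miss larger, not smaller. The 155 steps counted include this step.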